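Let us put the step on the board and take it slowly: `O=C1NC(C[N:4]([C@@H]2C[C@@H]2N2CC(NC(C2)=O)=O)C1)=O.C[CH2:9][Br:1]>>C1N([C@@H]2[C@H]([N+:4]3([CH2:9]C)CC(NC(=O)C3)=O)C2)CC(=O)NC1=O.[Br-:1]`. On seeing these structures, the forecaster thought that two neutral partners would become an ammonium cation and a bromide anion, with N4 attacking C9 from the back as bromide leaves. The change drawn is a halide displacement at carbon by a tertiary amine.

Let us read the drawing ourselves for a moment. N4 stands in a six-membered ring with two carbonyl groups, and it carries the cyclopropane. The other cyclopropane carbon bears a second nitrogen of the same kind. C9 is the methylene carbon of the bromoethane, bonded to Br1. N4-C9 forms and C9-Br1 breaks.

The forecaster reasoned that the whole cost of separating charge would appear in the barrier. It reasoned that only attraction within the pair would offset that cost. The forecaster judged N4 to be a poor nucleophile. The forecaster argued that the imide carbonyl groups on the ring arms would pull charge away from N4. The forecaster thought that the cyclopropyl carbon and the neighbouring amino nitrogen would add to that pull. A positive charge on N4 should therefore find poor support. The forecaster expected the methyl group on C9 to raise the barrier as well. The forecaster thought that bromide would help as a good leaving group. The forecaster concluded that the transition state would be late. It expected C9-Br1 to be stretched substantially there. It reasoned that N4-C9 would be clearly longer than the final bond, because a weak nucleophile would need substantial bond formation before the charge separation paid off.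

Now we turn to the calculation. From here on, barriers start from the complex of the two partners, in gas-phase electronic energy, if nothing else is said. Both energies and geometries were produced by a neural network potential named OrbMol v2.

How high is this step? The calculation arrives at a barrier that comes to 38.4 kcal/mol. The blind guess of 30.0 kcal/mol for the barrier lies 8.4 kcal/mol under the calculated value. One initial conformer underlies the barrier.

We go on to the bond to bromine. On the board we write a C9-Br1 distance of 1.95 Å at the reactant end next to a C9-Br1 distance of 2.58 Å at the saddle. The forecast of 2.60 Å for C9-Br1 is 0.02 Å longer than the calculated value.

GFN2-xTB gave both the charges and the Wiberg bond orders. On that reading the saddle point carries a bond order of 0.51 for C9-Br1 in the transition state and a bond order of 0.35 for N4-C9. Around C9 the optimised structure has an angle N4-C9-Br1 of 158° at the saddle point.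

What about the two partners as wholes? The substrate has given up charge at the saddle point, and the bromoethane has taken up charge at the transition state.

That leaves the bond to nitrogen. The calculation sets an N4-C9 distance of 1.53 Å at the product end beside N4-C9 measuring 1.95 Å at the saddle. The guess of 2.02 Å for N4-C9 is 0.07 Å longer than the calculated value. The potential was fitted to ωB97M-V/def2-TZVPD.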